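`c1(Cl)ccc(cc1)Cn1c2ccc(Cl)cc2c([CH:10]=[O:7])c1.C1CC[CH:5]=[C:8](C1)[N:9]1CCC[C@H]1[C:3]([OH:11])=O`

At the transition state of this step, does H11 belong to O11 of the acid group or to the aldehyde oxygen O7?

The reaction as drawn: `c1(Cl)ccc(cc1)Cn1c2ccc(Cl)cc2c([CH:10]=[O:7])c1.C1CC[CH:5]=[C:8](C1)[N:9]1CCC[C@H]1[C:3]([OH:11])=O>>c1c(Cn2c3ccc(cc3c(c2)[C@@H:10]([C@@H:5]2CCCC/[C:8]2=[N+:9]2\[C@@H](CCC2)[C:3]([O-:11])=O)[OH:7])Cl)ccc(Cl)c1`

The change drawn is an addition of a proline enamine to an aldehyde.

Left side, the substrate. C10 is the aldehyde carbon, double-bonded to O7 and attached to the five-membered ring of the indole. That ring's nitrogen carries a chlorobenzyl group, and a second chlorine sits on the six-membered ring. Now the cyclohexanone proline enamine. C8 and C5 share the double bond in the six-membered carbon ring, C8 carries N9, and C5 carries one hydrogen. N9 is the ring nitrogen of proline, and the ring carbon next to it holds the acid group: C3, with O11 and H11 on it. So H11 stands on the enamine molecule on the left and on O7 on the right.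

Bookkeeping, straight from the drawing. Two bonds form, C10-C5 and O7-H11, and one breaks, H11-O11. C8-C5 drops to a single bond, N9-C8 rises to a double bond, and O7-C10 drops to a single bond. The product carries a formal positive charge on N9 and a formal negative charge on O11. C3 and O11 are drawn with a single bond on both sides, so the drawing says nothing about that bond.

Open questions for the saddle point. How close are C10 and C5? How far is H11 from O11? Does the bond between C3 and O11 differ from its drawn form?

For reference, the acid group has H11-O11 at 0.98 Å in the path's first minimum. Moving to the saddle point, the calculation yields C10-C5 at 1.96 Å at the saddle point. As for H11, O7-H11 in the transition structure, 1.38 Å, is longer than H11-O11, 1.08 Å. For comparison, the new bonds in the product show C10-C5 at 1.58 Å at the product end of the path and an O7-H11 distance of 0.99 Å at the product end.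

Lengths alone leave the electronic side open, so how far has each bond changed at the saddle point? GFN2-xTB supplied the bond orders, of Wiberg's kind. The three bonds that form or break show a C10-C5 bond order of 0.46 at the saddle point, an O7-H11 bond order of 0.24 and an H11-O11 bond order of 0.60. The enamine unit has a C8-C5 bond order of 1.30 and an N9-C8 bond order of 1.39. The two oxygen-bearing groups have an O7-C10 bond order of 1.36 and an O11-C3 bond order of 1.27.

Now the energy: how high is the step, and where does it finish? The scale is gas-phase electronic energy, from the partners' complex, if nothing else is said. Both energies and geometries were obtained with OrbMol v2, a neural network potential. The climb comes out as a 14.7 kcal/mol barrier. For the product, with its two formal charges, the calculation yields a reaction energy of 1.2 kcal/mol, from one end of the path to the other. A single initial conformer lies behind the barrier. The potential approximates ωB97M-V in def2-TZVPD. One shift fitted to DFT on related steps lowered the energy of the saddle point by three tenths of a kcal/mol.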